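Which groups sit on or next to the reacting atoms in `C[C:1](C)=[CH:2][CH2:8][O:3][S@:4](=O)c1ccco1>>C[C:1](C)([CH:2]=[CH2:8])[S@@:4](=O)(c1ccco1)=[O:3]`? C1 carries two methyl groups and is double-bonded to C2, which bears one hydrogen. C2 is joined to the methylene carbon C8, and C8 to O3. O3 is joined to S4, which also carries a second, doubly bonded oxygen and a furan ring, attached through the ring carbon next to the ring oxygen.

The step drawn here, read from left to right, is a [2,3] rearrangement of an allyl sulfinate to an allyl sulfone.

Which bonds change between these atoms? C1-S4 forms and C8-O3 breaks. C2-C8 rises to a double bond, C1-C2 drops to a single bond, and O3-S4 rises to a double bond.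

What stands at these atoms in the product? C1 is bonded to S4, to C2 and to two methyl carbons. C8 is a methylene end, and S4 carries two doubly bonded oxygens, O3 among them.

Which atoms make up the ring at the saddle point? C1, C2, C8, O3 and S4 form a ring of five atoms there.

One level serves throughout, B3LYP-D3(BJ)/def2-SVP, and the energies are electronic; no structure was relaxed in a solvent model: each such model acts on the gas-phase geometries as they are; each barrier stands above the reactant at its lowest located minimum.

This step's barrier is 30.6 kcal/mol in a conductor-like polarizable continuum model of acetonitrile and 31.6 kcal/mol in the SMD (solvation model based on density) continuum model of acetonitrile: the change of model shifts the barrier by +1.0 kcal/mol.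

In the class as counted, 96 steps, the shifts centre on a median of +0.5 kcal/mol, with eight of ten inside +0.3 kcal/mol to +0.9 kcal/mol; this step, itself counted, lies above that span.

When a further step of the class is taken up, add 0.5 kcal/mol to the value in the conductor-like model of acetonitrile, and the result estimates that step's barrier in the SMD model of acetonitrile, in most cases within 0.4 kcal/mol, the span's greatest distance from the median; the margin is as wide as the shift scatters in the class and says nothing of a model's accuracy; with 0.4 kcal/mol of margin on 0.5 kcal/mol, eight cases of ten share the sign of the shift, while its size runs from +0.3 kcal/mol to +0.9 kcal/mol.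

Taking this step as the case, 30.6 kcal/mol plus 0.5 kcal/mol is 31.1 kcal/mol; the calculation in the SMD model of acetonitrile gives 31.6 kcal/mol, and that leaves 0.5 kcal/mol, outside the margin; with nothing added the gap would be 1.0 kcal/mol.

How often such an estimate holds was counted on some computed cases of the class; for further cases it may hold less often.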